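The forecaster could see two drawn molecules, the list of bonds that change, and the level and medium for which the answer was wanted. No energy, no length and no bond order of the calculation was at hand. As to names, partner A is `[CH:8]#[N+:1][NH-:6]`, which bears N1, N6 and C8, and partner B is `[CH2:4]=[CH:5]OC(C)C`, which bears C4 and C5. The drawn reaction is `[CH:8]#[N+:1][NH-:6].CC(C)O[CH:5]=[CH2:4]>>CC(C)O[C@H:5]1[NH:6][N:1]=[CH:8][CH2:4]1`. In partner A the three labelled atoms stand in a row, C8 at one end, N1 in the middle with a formal positive charge, and N6 at the other end with a formal negative charge. In partner B the isopropoxy group stands on C5, and C4 is the methylene end of the double bond. On the way to the product `CC(C)O[C@@H:5]1[CH2:4][CH:8]=[N:1][NH:6]1` the bond C8-C4 forms and the bond N6-C5 forms, so a ring of five atoms closes, with the isopropoxy carbon next to the nitrogen that carries hydrogen.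

The forecaster reasoned that the alkoxy group would polarise the double bond, and that C4 would carry the largest share of the occupied frontier orbital. It reasoned that C8 would be the electrophilic terminus of partner A. The main interaction was expected to be a donation from partner B into partner A through the contact of C8 with C4. The forecaster concluded that the carbon-carbon contact should be the shorter of the two at the saddle point, and that the nitrogen-carbon contact should be noticeably longer. The forecaster judged that an unsubstituted dipole would be highly reactive and that the alkene would be activated, so it expected a low climb from the complex of the two partners. The forecaster thought that making two sigma bonds and a ring would release much energy, so both new bonds should still be long at the saddle point.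

Geometry comes before energy. In the optimised saddle point the carbon-carbon contact appears as C8-C4 measuring 2.21 Å at the transition state. On this contact, the forecast of 2.18 Å for C8-C4 is 0.03 Å shorter than the calculated value and counts as a hit. The other contact of the ring appears as N6-C5 measuring 2.72 Å. The forecast of 2.50 Å for N6-C5 is 0.22 Å shorter than the calculated value. For scale, the finished ring has C8-C4 measuring 1.51 Å at the product end of the path and N6-C5 measuring 1.46 Å.

How far the bonding has come is a matter of definition: by bond order is meant the Wiberg bond order in the IAO basis, by charge the IAO charge, at B3LYP-D3(BJ)/def2-SVP. On that scale C8-C4 has covered 29% of the way to its product bond order at the transition state, and N6-C5 has covered 13% of the way to its product bond order. The calculation also finds that the two forming bonds have made 21% of their change in bond order on average. Regarding the place of the saddle point on the path, the blind forecast that the transition state would be early holds: the transition state is early.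

The frontier orbitals of the two partners can be set side by side: the gap from the HOMO of partner B to the LUMO of partner A at B3LYP-D3(BJ)/def2-SVP, 5.4 eV, is smaller than the gap from the HOMO of partner A to the LUMO of partner B at B3LYP-D3(BJ)/def2-SVP, 7.3 eV. The computed flow of charge is this: partner B has given up 0.12 e of charge at the transition state.

There remains the height of the climb. For the energies, the level is ωB97M-V/def2-TZVP//B3LYP-D3(BJ)/def2-SVP in the gas phase and the energies are given in electronic energy, unless something else is named; a barrier is counted from the complex of the two partners. The ring closure ends with a reaction energy in electronic energy between the minima at the two ends of the path at ωB97M-V/def2-TZVP//B3LYP-D3(BJ)/def2-SVP in the gas phase that comes to -64.4 kcal/mol. Several functionals were applied to one and the same geometry, and the barrier in electronic energy above the complex of the two partners in the gas phase, always with the saddle point and the minima on both sides as optimised at B3LYP-D3(BJ)/def2-SVP, comes to 9.4 kcal/mol at B3LYP-D3(BJ)/def2-SVP, 8.5 kcal/mol at B3LYP/6-31G(d), 12.2 kcal/mol at M06-2X/6-311+G(d,p), 8.6 kcal/mol at PBE0-D3(BJ)/def2-SVP and 12.3 kcal/mol at ωB97M-V/def2-TZVP. For the value at the reference level, the blind forecast of 9.5 kcal/mol for the barrier in electronic energy above the complex of the two partners at ωB97M-V/def2-TZVP//B3LYP-D3(BJ)/def2-SVP in the gas phase lies 2.8 kcal/mol under the calculated value.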